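Student: In `CS[c:6]1o[cH:4][cH:3][cH:5]1.c1coc(C[CH:2]=[O:1])c1>>CS[C@:6]12O[C@H:4]([CH:3]=[CH:5]1)[O:1][C@H:2]2Cc1ccco1`, how high is the barrier, and how does that number depend on the level of theory?

Tutor: Let us begin with the bonds. C6-C2 and C4-O1 are the two new bonds. C2-O1 drops to a single bond, C6-C5 and C3-C4 each drop to a single bond, and C5-C3 rises to a double bond. Every atom of both molecules stays in the product.

Now look at where these atoms sit. C6 carries the methylthio group, and C4 is the other carbon next to the ring oxygen of `CS[c:6]1[cH:5][cH:3][cH:4]o1`. C2 and O1 are the carbon and oxygen of the aldehyde group in `[O:1]=[CH:2]Cc1ccco1`. In `CS[C@:6]12[CH:5]=[CH:3][C@H:4]([O:1][C@H:2]1Cc1ccco1)O2` the old ring oxygen still joins C6 and C4, and C2 and O1 now span the same two carbons.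

The step drawn here, read from left to right, is a hetero-Diels-Alder reaction of a diene with a heterodienophile.

The saddle point and the minima on both sides were optimised at B3LYP-D3(BJ)/def2-SVP in the gas phase. At the saddle point the reacting atoms form a ring of six atoms, and the transition state is exo. How high is that saddle point? And what do other levels give on these same structures?

For the energies, unless something else is named, an energy here is an electronic energy at B3LYP-D3(BJ)/def2-SVP in the gas phase and a barrier is counted from the separated molecules. The calculation places the saddle point at a barrier of 25.6 kcal/mol in electronic energy above the separated molecules at B3LYP-D3(BJ)/def2-SVP in the gas phase. For the two sides of the step, it finds a reaction energy that comes to 3.8 kcal/mol in electronic energy between the separate, relaxed molecules of the two sides at B3LYP-D3(BJ)/def2-SVP in the gas phase.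

Now take a second level, as a single point on those structures. The saddle point comes out with a barrier of 28.0 kcal/mol in electronic energy above the separated molecules at M06-2X/def2-TZVP//B3LYP-D3(BJ)/def2-SVP in the gas phase. The two sides of the step have a reaction energy that comes to 1.4 kcal/mol in electronic energy between the separate, relaxed molecules of the two sides at M06-2X/def2-TZVP//B3LYP-D3(BJ)/def2-SVP in the gas phase. In electronic energy in the gas phase, the change from B3LYP-D3(BJ)/def2-SVP to M06-2X/def2-TZVP//B3LYP-D3(BJ)/def2-SVP raises the barrier, counted from the separated molecules, by 2.4 kcal/mol.

A third level remains, again as a single point on those structures. This single point gives the saddle point a barrier of 24.9 kcal/mol in electronic energy above the separated molecules at PBE0-D3(BJ)/def2-TZVP//B3LYP-D3(BJ)/def2-SVP in the gas phase. For the two sides, the numbers end in a reaction energy that comes to -0.3 kcal/mol in electronic energy between the separate, relaxed molecules of the two sides at PBE0-D3(BJ)/def2-TZVP//B3LYP-D3(BJ)/def2-SVP in the gas phase. In electronic energy in the gas phase, the change from B3LYP-D3(BJ)/def2-SVP to PBE0-D3(BJ)/def2-TZVP//B3LYP-D3(BJ)/def2-SVP moves the barrier, counted from the separated molecules, by 0.7 kcal/mol: the two values count as about the same.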